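The forecaster saw the drawn structures, the bonds that change, the level and the medium, and it saw no number of the calculation. As drawn, from left to right, this step is a [2+2] cycloaddition of two ketenes to a cyclobutane-1,3-dione. Partner A is `CC[C:8](C)=[C:6]=O`, which bears C6 and C8, and partner B is `O=[C:9]=[CH:1]Br`, which bears C1 and C9. In partner A, C8 carries an ethyl group and a methyl group and is doubly bonded to C6, the carbonyl carbon. In partner B, C1 carries the bromine and a hydrogen and is doubly bonded to C9, the carbonyl carbon of that molecule. The drawn product is a four-membered ring with two carbonyl groups across from one another. C8-C9 and C6-C1 are the new bonds, while C8-C6 and C1-C9 each drop to a single bond.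

The forecaster reasoned that the two new bonds would not form in step. It expected an attack of the alpha carbon of one partner on the carbonyl carbon of the other to open the reaction. The forecaster argued that the ethyl and methyl groups should push electron density into partner A and make C8 the better nucleophile. The bromine on C1 should withdraw density and make C9 the more electrophilic carbonyl carbon. The forecaster therefore expected the C8-C9 bond to be the shorter of the two at the transition state. C6-C1 should stay long, since C1 would swing toward C6 only once the first bond was nearly made. On the barrier, the forecaster thought that the push-pull pairing of the partners should help. It also expected the quaternary centre forming at C8 and the organizing of two partners to cost something, and it guessed the barrier from that balance. The forecaster judged that the transition state would be central overall, since one bond would be largely made and the other hardly started.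

The optimised saddle point carries a single imaginary frequency of 206i cm-1. At this structure the calculation has a C8-C9 distance of 1.75 Å at the transition state. The forecast of 1.95 Å for C8-C9 was 0.20 Å too long. The other new bond has a C6-C1 distance of 2.63 Å. The forecast of 2.55 Å for C6-C1 was 0.08 Å too short, which counts as a hit. The closed ring has a C8-C9 distance of 1.55 Å at the product end of the path and a C6-C1 distance of 1.55 Å.

Lengths aside, the advance of each bond is also a matter of bond order, and charges are IAO charges and bond orders are Wiberg bond orders in the IAO basis, at B3LYP-D3(BJ)/def2-SVP. The bond order of C8-C9 at the transition state, 0.62, is larger than that of C6-C1, 0.11. C8-C9 has covered 68% of the way to its product bond order at the transition state, and C6-C1 has covered 12% of the way to its product bond order. On average the two forming bonds stand at 40% of their change in bond order. The blind forecast that the transition state would be central does not hold: this is an early transition state. The drawn double bonds of the two ketenes carry a bond order of 1.22 for C8-C6 at the transition state and a bond order of 1.47 for C1-C9.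

Electrons move between the partners in this same structure. Partner A has given up 0.45 e of charge at the transition state, and partner B has taken up 0.45 e of charge at the transition state. Atom by atom, the account opens with C8 with a charge of -0.17 e at the reactant end of the path and C8 with a charge of -0.08 e at the transition state. Next comes C9 with a charge of 0.42 e at the reactant end of the path, then C9 with a charge of 0.29 e at the transition state. Among the frontier orbitals, the calculation places the HOMO of partner A at -5.9 eV at B3LYP-D3(BJ)/def2-SVP and the LUMO of partner B at -2.3 eV at B3LYP-D3(BJ)/def2-SVP. The gap from the HOMO of partner B to the LUMO of partner A at B3LYP-D3(BJ)/def2-SVP, 5.7 eV, is larger than the gap from the HOMO of partner A to the LUMO of partner B at B3LYP-D3(BJ)/def2-SVP, 3.6 eV.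

The energy of the step remains to be told. Here, what follows is free energy (low modes after Grimme, 1 atm) at ωB97M-V/def2-TZVP on geometries from B3LYP-D3(BJ)/def2-SVP in the gas phase wherever nothing else is named, with each barrier counted from the complex of the two partners. Between the two ends of the path lies a reaction energy of -25.0 kcal/mol in free energy (low modes after Grimme, 1 atm) between the minima at the two ends of the path at ωB97M-V/def2-TZVP//B3LYP-D3(BJ)/def2-SVP in the gas phase. The cost of reaching the saddle point divides between the partners. The electronic distortion energy of partner B at B3LYP-D3(BJ)/def2-SVP in the gas phase, 27.5 kcal/mol, is larger than that of partner A, 13.8 kcal/mol. The 13.8 kcal/mol of electronic energy to distort partner A, the 27.5 kcal/mol of electronic energy to distort partner B and the electronic interaction energy of -35.6 kcal/mol between them add up to the barrier of 5.7 kcal/mol in electronic energy above the separated molecules at B3LYP-D3(BJ)/def2-SVP in the gas phase. The climb that counts here is a barrier of 15.7 kcal/mol in free energy (low modes after Grimme, 1 atm) above the complex of the two partners at ωB97M-V/def2-TZVP//B3LYP-D3(BJ)/def2-SVP in the gas phase. The blind forecast of 24.0 kcal/mol for the barrier in free energy (low modes after Grimme, 1 atm) above the complex of the two partners at ωB97M-V/def2-TZVP//B3LYP-D3(BJ)/def2-SVP in the gas phase was 8.3 kcal/mol too high.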